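Take the structures as drawn: `[N:5](CC(O)=O)(Cc1c2c(nc(O)c(n2)O)ccc1CC)C.C[CH2:2][Br:3]>>CCc1ccc2nc(O)c(O)nc2c1C[N@+:5](C)(CC(=O)O)[CH2:2]C.[Br-:3]`. N5 carries three carbon groups: a methyl group, a methylene bound to the ring, and a methylene bound to the carboxylic acid group. C2 carries a methyl group, two hydrogens and Br3. In the product N5 bears four carbon groups and a formal positive charge, and Br3 stands alone as bromide. N5-C2 forms and C2-Br3 breaks. As drawn, the step is an SN2 attack on an alkyl halide by a tertiary amine.

What has to be known before anyone quotes a barrier for this saddle point? Which kind of energy is meant, and where does the count begin? Does one number serve for every answer to those two questions?

A number is worth nothing until its convention is fixed, so that comes next: barriers start from the isolated molecules, as gas-phase electronic energy, if nothing else is said. Behind both energies and geometries stands OrbMol v2, which is a neural network potential. On those terms this step has a barrier of 13.6 kcal/mol, in electronic energy, above the separate molecules. A single initial conformer lies behind the barrier.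

Is bare electronic energy enough for a sceptic? What does the count become once vibrations enter? The treatment of low modes after Grimme places each vibration's entropy between that of a harmonic oscillator and that of a free rotor, the softer the vibration the closer to the rotor, while zero-point energy and enthalpy stay harmonic. With that treatment this step has a barrier of 28.2 kcal/mol, in free energy (low modes treated after Grimme, at 298 K and 1 atm), above the isolated molecules. The barrier measured from the separate molecules climbs by 14.6 kcal/mol as free energy replaces electronic energy.

Where else can the count begin? Two partners offer a second zero. The same saddle point also carries a barrier of 23.0 kcal/mol, in electronic energy, above the partners' complex. Counting from the complex of both partners instead of the isolated molecules adds 9.4 kcal/mol to the electronic barrier. And what of free energy on that second zero? There the saddle point carries a barrier of 24.1 kcal/mol, in free energy, above the complex of both partners. The potential imitates ωB97M-V with def2-TZVPD.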